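A methyl ester group and a trifluoromethoxy group sit on the reacting atoms of this reaction: `COC(=O)[C:6]1=[C:5](OC(F)(F)F)[C@@H:2]2[CH:9]=[CH:7][C@H:8]1[CH2:11][CH2:3]2>>COC(=O)[c:6]1[c:5](OC(F)(F)F)[cH:2][cH:9][cH:7][cH:8]1.[CH2:11]=[CH2:3]`.

As drawn, from left to right, this step is a retro-Diels-Alder loss of an alkene from a bicyclooctadiene to an arene.

What does the reactant carry at each of these atoms? C6 bears the methyl ester group and C5 the trifluoromethoxy group, and a drawn double bond joins these two carbons. C2 and C8 are the bridgeheads, each with one hydrogen. C5 is attached to C2, and C6 to C8.

What links the bridgeheads? Three bridges of two carbons each. One is C5-C6. The second is C9 and C7, each with one hydrogen and joined by the other drawn double bond. The third is C3 and C11, two methylene groups joined by a single bond.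

Which bonds break? Two of them: C2-C3 and C8-C11. These are the bonds that tie the saturated bridge to the bridgeheads.

What becomes of that bridge? C11-C3 rises to a double bond. The two carbons leave as `C=C`, and each bears two hydrogens and nothing else.

What becomes of the six-membered ring through C2, C5, C6, C8, C7 and C9? The bonds C2-C5, C2-C9, C6-C8 and C8-C7, drawn single in the reactant, gain double-bond character. The drawn double bonds C5-C6 and C7-C9 become ring bonds of the same kind as those four. What is new in `COC(=O)c1ccccc1OC(F)(F)F` is this benzene ring, with the ester and trifluoromethoxy groups on neighbouring carbons.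

Electronic energies in the gas phase, barriers from the reactant at its lowest located minimum; both levels on geometries from B3LYP-D3(BJ)/def2-SVP. This step's barrier is 29.2 kcal/mol at B3LYP-D3(BJ)/def2-SVP and 35.4 kcal/mol at ωB97M-V/def2-TZVP: it moves by +6.2 kcal/mol. In its class, 112 steps computed alike, the same change comes to +6.6 kcal/mol in the median and to between +5.8 kcal/mol and +7.9 kcal/mol in eight of ten: this step lies inside that span. A next step of this class computed alike: its barrier at B3LYP-D3(BJ)/def2-SVP plus the class's median, give or take 1.3 kcal/mol, is what to expect at ωB97M-V/def2-TZVP: it held in eight of ten or more of these steps. On this step itself 29.2 kcal/mol with the median added gives 35.8 kcal/mol, 0.4 kcal/mol from the 35.4 kcal/mol at ωB97M-V/def2-TZVP: within that allowance; taken as it is, the barrier at B3LYP-D3(BJ)/def2-SVP misses that at ωB97M-V/def2-TZVP by 6.2 kcal/mol; this step is one of the 112 steps counted.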